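`C[C:3]#[N+:6][CH-:4]/[C:2](C)=[C:8](/C(F)(F)F)[CH3:10]`

Two bonds have to be dealt with here: H10-C10 has to break and H10-C3 has to form. The step as drawn is `C[C:3]#[N+:6][CH-:4]/[C:2](C)=[C:8](/C(F)(F)F)[CH3:10]>>C/[CH:3]=[N:6]/[CH:4]=[C:2](/C)[C:8](C(F)(F)F)=[CH2:10]`. As drawn, from left to right, this step is a [1,6] shift of hydrogen from a methyl group, cis to the dipole on the far carbon of the vinyl group, to the nitrile carbon of a C-vinyl nitrile ylide, giving a 2-azatriene.

Read the left side atom by atom. C3 carries a methyl group and a triple bond to N6, and N6 bears the formal plus charge. N6 is joined to C4, a carbon with one hydrogen and the formal minus charge. C4 is joined to C2, which carries a methyl group of its own and a double bond to C8. C8 holds the trifluoromethyl group and C10, the methyl carbon that owns H10. That makes a chain of six atoms, C10, C8, C2, C4, N6 and C3, and the hydrogen has to travel from one end of it to the other.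

Now the right side. C3 holds the former H10 and has a double bond to N6, and the molecule carries no formal charge. C10 has become a methylene end. The methyl groups on C3 and C2 and the trifluoromethyl group on C8 come through as they were, and C4 keeps its hydrogen.

In what comes, the bond orders are of Wiberg's kind, in the IAO basis. Reading the two drawings side by side, C10-C8 rises to a double bond, C2-C4 rises to a double bond, and C8-C2 drops to a single bond.

For the energies, unless something else is named, an energy here is an electronic energy at B3LYP-D3(BJ)/def2-SVP in the gas phase and a barrier is counted from the minimum at the reactant end of the path. Look at H10 and its two partners, C10 and C3. The point at 26% of the stretch of the path in which the bonds change has an electronic energy at B3LYP-D3(BJ)/def2-SVP in the gas phase of 6.2 kcal/mol above the minimum at the reactant end of the path, with 1.81 Å for H10-C3 (bond order 0.11), 1.13 Å for H10-C10 (0.83).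

Where does the transition state lie on the way? 52% of the stretch of the path in which the bonds change lies before the transition state. How high is the top of the pass for H10? The climb comes out as a 9.2 kcal/mol barrier at B3LYP-D3(BJ)/def2-SVP in the gas phase, in electronic energy, above the minimum at the reactant end of the path. The second method gives a 12.5 kcal/mol barrier at ωB97M-V/def2-TZVP//B3LYP-D3(BJ)/def2-SVP in the gas phase, in electronic energy, above the minimum at the reactant end of the path. And how far along in bond order does the transition state stand? At the transition state the two forming and breaking bonds stand, on average, at 40% of their change in bond order; under 40% counts as early and over 60% as late, so it is central; the per cent of the stretch measures something else, the place on the way. Along the path the bonds change in one stage.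

Back to H10 and its two partners, C3 and C10. The point at 76% of the stretch of the path in which the bonds change has an electronic energy at B3LYP-D3(BJ)/def2-SVP in the gas phase of 1.2 kcal/mol below the minimum at the reactant end of the path, with 1.13 Å for H10-C3 (bond order 0.80), 1.74 Å for H10-C10 (0.12).

From the point at 76% of that stretch the energy has 17.0 kcal/mol yet to fall to the minimum at the product end of the path. The whole step has a -18.2 kcal/mol reaction energy at B3LYP-D3(BJ)/def2-SVP in the gas phase, in electronic energy, between the minima at the two ends of the path.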